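`CC(C)(C)[c:8]1[n:2][n:11][cH:3][n:1][n:5]1.[CH:7]#[CH:9]`

Notes to self on this step. C8 carries the tert-butyl group and C3 carries only a hydrogen; each sits between two ring nitrogens, C8 between N2 and N5, C3 between N11 and N1. The six-membered ring holds four nitrogens. The partner is plain acetylene, with C7 and C9 as its two carbons and one hydrogen on each. As drawn: `CC(C)(C)[c:8]1[n:2][n:11][cH:3][n:1][n:5]1.[CH:7]#[CH:9]>>CC(C)(C)[C@:8]12[N:2]=[N:11][C@H:3]([N:1]=[N:5]1)[CH:9]=[CH:7]2`. As drawn, from left to right, this step is a Diels-Alder reaction of an azine with an alkyne.

Two bonds form, C8-C7 and C3-C9, each joining an acetylene carbon to a ring carbon. In the drawn product C8 and C3 are linked through three bridges: N2 and N11, N5 and N1, C7 and C9. There N2-N11, N5-N1 and C7-C9 are drawn as double bonds.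

The forecaster reasoned that C3 would be the more electrophilic ring carbon and the easier one to reach. It expected the tert-butyl group to stand in the way of C7 at C8. The forecaster concluded that C3-C9 would change before C8-C7. It judged plain acetylene a poorer partner for this ring than a simple alkene. The forecaster expected a barrier above those of alkene additions, and it thought the tert-butyl group would add to it. The forecaster pictured both forming bonds stretched but clearly engaged, and it judged the transition state central. It assumed no intermediate and a path in a single stage.

Time for the numbers. Energies are given in electronic energy at B3LYP-D3(BJ)/def2-SVP in the gas phase and a barrier is counted from the complex of the two partners, unless something else is named. By bond order is meant the Wiberg bond order in the IAO basis, by charge the IAO charge.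

Now along the path. For C8-C7 and C3-C9, once 26% of the stretch of the path in which the bonds change lies behind, the electronic energy at B3LYP-D3(BJ)/def2-SVP in the gas phase has come to 16.2 kcal/mol above the complex of the two partners; C8-C7 measures 2.39 Å (bond order 0.15), C3-C9 measures 2.34 Å (0.16).

Where does the transition state lie? The transition state comes at 42% of the stretch of the path in which the bonds change.

How far have the forming bonds come there? The blind forecast that the transition state would be central does not hold: at the transition state the two forming bonds stand, on average, at 30% of their change in bond order; under 40% counts as early and over 60% as late, so it is early; the per cent of the stretch measures something else, the place on the way.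

And C3-C9 against C8-C7, do they change together or one after the other? At the transition state, C3-C9 and C8-C7 are about equally far along. The blind forecast that C3-C9 would change before C8-C7 along the path stays open: the calculation does not settle it.

The calculation puts the climb at a 21.8 kcal/mol barrier at ωB97M-V/def2-TZVP//B3LYP-D3(BJ)/def2-SVP in the gas phase, in electronic energy, above the complex of the two partners. Beside it stands a 19.1 kcal/mol barrier at B3LYP-D3(BJ)/def2-SVP in the gas phase, in electronic energy, above the complex of the two partners. The blind forecast of 24.0 kcal/mol for the barrier in electronic energy above the complex of the two partners at B3LYP-D3(BJ)/def2-SVP in the gas phase was 4.9 kcal/mol too high.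

As for the shape of the path, the blind forecast that the path would run in one stage holds: the path runs in one stage.

Back at C8-C7 and C3-C9, once 99% of the stretch of the path in which the bonds change lies behind, the electronic energy at B3LYP-D3(BJ)/def2-SVP in the gas phase has come to 31.9 kcal/mol below the complex of the two partners; C8-C7 measures 1.61 Å (bond order 0.96), C3-C9 measures 1.53 Å (0.99). The point at 99% of that stretch is not the path's end: its energy stands 5.3 kcal/mol above the minimum at the product end of the path. For the whole step the calculation gives a reaction energy of -37.2 kcal/mol at B3LYP-D3(BJ)/def2-SVP in the gas phase, in electronic energy, between the minima at the two ends of the path.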